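`CC(C)[C:9]1=[CH:3][CH2:1][S:6](=O)(=O)[C:8]1(C)C`

Two bonds have to break, C1-S6 and C8-S6, and no new one forms between atoms that were apart: `CC(C)[C:9]1=[CH:3][CH2:1][S:6](=O)(=O)[C:8]1(C)C>>CC(C)[C:9]([CH:3]=[CH2:1])=[C:8](C)C.O=[S:6]=O`. In the carbon skeleton, C1-C3 rises to a double bond, C9-C8 rises to a double bond, and C3-C9 drops to a single bond. As drawn, from left to right, this step is a cheletropic loss of sulfur dioxide from a 3-sulfolene to a diene.

As someone planning to run this, I want one number for the barrier, but which one? How high is the saddle point in plain electronic energy? Where does it stand once vibrations and temperature enter the count? How far does it move with the method, and how far with the solvent?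

Start with the convention: what follows is electronic energy at ωB97M-V/def2-TZVP on geometries from B3LYP-D3(BJ)/def2-SVP in the gas phase, with each barrier counted from the reactant at its lowest located minimum, wherever nothing else is named. Reaching the saddle point takes a barrier of 37.2 kcal/mol in electronic energy above the reactant at its lowest located minimum at ωB97M-V/def2-TZVP//B3LYP-D3(BJ)/def2-SVP in the gas phase.

Zero-point energy comes in next, for a barrier of 35.2 kcal/mol in electronic energy with zero-point energy above the reactant at its lowest located minimum at ωB97M-V/def2-TZVP//B3LYP-D3(BJ)/def2-SVP in the gas phase. For enthalpy, the calculation has a barrier of 35.6 kcal/mol in enthalpy above the reactant at its lowest located minimum at ωB97M-V/def2-TZVP//B3LYP-D3(BJ)/def2-SVP in the gas phase. The next entry is a barrier of 34.6 kcal/mol in free energy (harmonic, 1 atm) above the reactant at its lowest located minimum at ωB97M-V/def2-TZVP//B3LYP-D3(BJ)/def2-SVP in the gas phase.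

The treatment of low modes after Grimme places each vibration's entropy between that of a harmonic oscillator and that of a free rotor, closer to the rotor the softer the vibration, and leaves zero-point energy and enthalpy harmonic. With that treatment, the step has a barrier of 34.6 kcal/mol in free energy (low modes after Grimme, 1 atm) above the reactant at its lowest located minimum at ωB97M-V/def2-TZVP//B3LYP-D3(BJ)/def2-SVP in the gas phase. A change of standard state gives a barrier of 34.6 kcal/mol in free energy (harmonic, 1 M) above the reactant at its lowest located minimum at ωB97M-V/def2-TZVP//B3LYP-D3(BJ)/def2-SVP in the gas phase and a barrier of 34.6 kcal/mol in free energy (low modes after Grimme, 1 M) above the reactant at its lowest located minimum at ωB97M-V/def2-TZVP//B3LYP-D3(BJ)/def2-SVP in the gas phase.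

Now the method changes while the structures stay put. Keeping the structures of the saddle point and of the minima on both sides as B3LYP-D3(BJ)/def2-SVP gave them, the barrier in electronic energy above the reactant at its lowest located minimum in the gas phase is 22.4 kcal/mol at B3LYP-D3(BJ)/def2-SVP, 30.2 kcal/mol at PBE0-D3(BJ)/def2-SVP, 37.2 kcal/mol at ωB97X-D/def2-TZVP and 37.2 kcal/mol at ωB97M-V/def2-TZVP. Read as a shift, with B3LYP-D3(BJ)/def2-SVP as the reference, PBE0-D3(BJ)/def2-SVP//B3LYP-D3(BJ)/def2-SVP gives a barrier, counted from the reactant at its lowest located minimum, that is 7.8 kcal/mol higher, in electronic energy in the gas phase. Read the same way, with B3LYP-D3(BJ)/def2-SVP as the reference, ωB97X-D/def2-TZVP//B3LYP-D3(BJ)/def2-SVP gives a barrier, counted from the reactant at its lowest located minimum, that is 14.8 kcal/mol higher, in electronic energy in the gas phase.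

Solvent comes last, with two media and two continuum models for each. For the first medium, the barrier, counted from the reactant at its lowest located minimum, rises by 1.4 kcal/mol on the way from the gas phase into a conductor-like polarizable continuum model of acetonitrile, at B3LYP-D3(BJ)/def2-SVP, in electronic energy. With the second model, the barrier, counted from the reactant at its lowest located minimum, rises by 1.3 kcal/mol on the way from the gas phase into the SMD (solvation model based on density) continuum model of acetonitrile, at B3LYP-D3(BJ)/def2-SVP, in electronic energy. Turning to the other medium, the barrier, counted from the reactant at its lowest located minimum, moves by 0.8 kcal/mol on the way from the gas phase into a conductor-like polarizable continuum model of toluene, at B3LYP-D3(BJ)/def2-SVP, in electronic energy: the two values count as about the same. With its second model, the barrier, counted from the reactant at its lowest located minimum, moves by 0.7 kcal/mol on the way from the gas phase into the SMD (solvation model based on density) continuum model of toluene, at B3LYP-D3(BJ)/def2-SVP, in electronic energy: the two values count as about the same.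

The step comes with a reaction energy that comes to 15.4 kcal/mol in electronic energy between the minima at the two ends of the path at ωB97M-V/def2-TZVP//B3LYP-D3(BJ)/def2-SVP in the gas phase. It also shows a reaction energy that comes to 2.2 kcal/mol in electronic energy between the minima at the two ends of the path at B3LYP-D3(BJ)/def2-SVP in the gas phase.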